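`O=[C:6]1[C@H:9]2[C@@H](c3ccccn3)C[C@H:5]([CH:2]=[CH:8]2)[O:1]1`

Bonds to make and break, as drawn: C9-C6 breaks, C5-O1 breaks, and no two atoms that start apart end up joined, which reads straight off `O=[C:6]1[C@H:9]2[C@@H](c3ccccn3)C[C@H:5]([CH:2]=[CH:8]2)[O:1]1>>O=[C:6]=[O:1].c1ccc([C@H]2C[CH:5]=[CH:2][CH:8]=[CH:9]2)nc1`. As drawn, from left to right, this step is a retro-Diels-Alder loss of carbon dioxide from the bicyclic adduct of a 2-pyrone and an alkene. Notes on the reactant, `O=[C:6]1[O:1][C@H:5]2[CH:2]=[CH:8][C@@H:9]1[C@@H](c1ccccn1)C2`: it is a bicycle, and three bridges of two atoms each span its two bridgehead carbons. The bridgeheads are C9 and C5. One bridge is the cyclic ester: carbonyl carbon C6 is attached to C9, and ring oxygen O1 is attached to C5. The second bridge is the double bond between C8 and C2, with C8 on C9 and C2 on C5. The third bridge is a pair of saturated carbons: the one next to C9 carries the pyridyl group, bound through the pyridine carbon beside nitrogen, and the one next to C5 is a methylene. Product side: two molecules from one. Carbon dioxide, `O=[C:6]=[O:1]`, holds C6, O1 and the old carbonyl oxygen, and O1-C6 rises to a double bond. The other product, `[CH:2]1=[CH:5]C[C@H](c2ccccn2)[CH:9]=[CH:8]1`, is a six-membered carbon ring with two double bonds and the pyridyl group on a saturated ring carbon. In that ring C9-C8 rises to a double bond, C2-C5 rises to a double bond, and C8-C2 drops to a single bond. Substituents on the reacting carbons: C9, C5, C8 and C2 each carry a single hydrogen, and C6 carries none. The class is one in which one molecule becomes two; a single level serves throughout, B3LYP-D3(BJ)/def2-SVP in the gas phase, for geometries and harmonic frequencies too; both reaction energies are taken between the separate, relaxed molecules of the two sides, the reactant side's energy being taken off the product side's; 298.15 K, every species an ideal gas at 1 atm. A correction of -15.3 kcal/mol leads from this step's reaction energy of -3.0 kcal/mol in electronic energy to -18.3 kcal/mol in free energy. By itself the entropy term is -13.0 kcal/mol: each of the two products has translation and rotation of its own, where the one reactant had a single share; the rest of the correction, -2.3 kcal/mol, is zero-point energy and thermal enthalpy. Leaving the class aside and counting all 8,144 computed steps in which one molecule becomes two, none larger than 24 non-hydrogen atoms, the median correction is -15.1 kcal/mol, four in five from -17.1 kcal/mol to -13.3 kcal/mol; where no class is known, take 15.1 kcal/mol off the electronic reaction energy and keep a margin of 2.0 kcal/mol. That margin comes from the steps counted, most of which lose a small molecule, and does not hold for every class: many steps that split a molecule take off about 18 kcal/mol. In this class by itself 384 steps are counted: a median correction of -15.2 kcal/mol, with four in five from -15.6 kcal/mol to -14.8 kcal/mol; this step's own correction lies inside that range. Knowing the class sharpens the estimate: take 15.2 kcal/mol off the electronic reaction energy of a further step to reach the one in free energy, margin 0.4 kcal/mol, that range's farthest reach from its median; the margins told here describe the correction's spread, not the reaction energy's accuracy. On this step the coarser rule gives -18.1 kcal/mol against -18.3 kcal/mol computed: 0.2 kcal/mol apart, inside the coarser rule's margin of 2.0 kcal/mol. The class's rule on this step: -3.0 kcal/mol less 15.2 kcal/mol gives -18.2 kcal/mol, 0.1 kcal/mol from the computed -18.3 kcal/mol, inside the class's margin of 0.4 kcal/mol; here the class's rule comes nearer.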